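Across the reaction `CC[CH:1]([OH:8])[CH2:9]C.[H]/[N:7]=[N:5]/[H]>>CC[CH:1]=[O:8].C[CH2:9][NH:5][NH2:7]`, N7-H8 and C9-N5 form, and H8-O8 and C9-C1 break. C1-O8 rises to a double bond, and N5-N7 drops to a single bond. Read from the structures, the hydroxyl hydrogen H8 leaves O8 for N7, and C9, with its methyl group, leaves C1 for N5. One product holds C1 and O8, along with the ethyl group that C1 keeps; the other holds C9, N5 and N7, with the former H8 on N7. At the saddle point the reacting atoms C1, O8, H8, N7, N5 and C9 form a ring of six atoms.

The saddle point and the minima on both sides were optimised at B3LYP-D3(BJ)/def2-SVP in the gas phase, and every other level here is a single point on those geometries. Four levels are in play, and each barrier below belongs to one of them. How high does this saddle point stand at the geometry's own level? What do the other three levels give for it? And how far does each of them lie from the geometry's own level?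

Energies are given in electronic energy at B3LYP-D3(BJ)/def2-SVP in the gas phase, unless something else is named, and a barrier is counted from the separated molecules. For this step the calculation finds a barrier in electronic energy above the separated molecules at B3LYP-D3(BJ)/def2-SVP in the gas phase that comes to 54.6 kcal/mol. The first of the single points gives a barrier in electronic energy above the separated molecules at B3LYP/def2-SVP//B3LYP-D3(BJ)/def2-SVP in the gas phase that comes to 61.3 kcal/mol. The same saddle point then carries a barrier in electronic energy above the separated molecules at M06-2X/def2-TZVP//B3LYP-D3(BJ)/def2-SVP in the gas phase that comes to 69.4 kcal/mol. The fourth level in the set yields a barrier in electronic energy above the separated molecules at ωB97M-V/def2-TZVP//B3LYP-D3(BJ)/def2-SVP in the gas phase that comes to 70.5 kcal/mol.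

Now the reaction energies, taken in the same order of levels. The step as a whole comes with a reaction energy of -7.0 kcal/mol in electronic energy between the separate, relaxed molecules of the two sides at B3LYP-D3(BJ)/def2-SVP in the gas phase. The first single point has a reaction energy of -8.3 kcal/mol in electronic energy between the separate, relaxed molecules of the two sides at B3LYP/def2-SVP//B3LYP-D3(BJ)/def2-SVP in the gas phase. Next stands a reaction energy of -4.9 kcal/mol in electronic energy between the separate, relaxed molecules of the two sides at M06-2X/def2-TZVP//B3LYP-D3(BJ)/def2-SVP in the gas phase. The set closes with a reaction energy of -4.3 kcal/mol in electronic energy between the separate, relaxed molecules of the two sides at ωB97M-V/def2-TZVP//B3LYP-D3(BJ)/def2-SVP in the gas phase.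

What remains is the distance of each single point from the level at which the saddle point was located, again in the same order. To begin, in electronic energy in the gas phase, the change from B3LYP-D3(BJ)/def2-SVP to B3LYP/def2-SVP//B3LYP-D3(BJ)/def2-SVP raises the barrier, counted from the separated molecules, by 6.7 kcal/mol. Next, in electronic energy in the gas phase, the change from B3LYP-D3(BJ)/def2-SVP to M06-2X/def2-TZVP//B3LYP-D3(BJ)/def2-SVP raises the barrier, counted from the separated molecules, by 14.8 kcal/mol. Finally, in electronic energy in the gas phase, the change from B3LYP-D3(BJ)/def2-SVP to ωB97M-V/def2-TZVP//B3LYP-D3(BJ)/def2-SVP raises the barrier, counted from the separated molecules, by 15.9 kcal/mol.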